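What changes in this step, bond by bond, and how high is its barrier?

Take the step as drawn: `CCOC(=O)[C:4]#[N+:1][S-:5].C[C:8](C)=[CH:7]OC(F)(F)F>>CCOC(=O)[C:4]1=[N:1][S:5][C@H:7](OC(F)(F)F)[C:8]1(C)C`. In the left-hand reactant, C4 carries the ethyl ester group through its carbonyl carbon and is triply bonded to N1, and N1 is in turn bonded to S5. The formal charges stand on neighbouring atoms: plus on N1, minus on S5. In the other reactant, C8 carries two methyl groups, while C7 carries one hydrogen and the trifluoromethoxy group, attached through its oxygen. C7 and C8 are joined by a double bond.

As drawn, from left to right, this step is a 1,3-dipolar cycloaddition of a nitrile sulfide to an alkene.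

The reacting ends of the nitrile sulfide are C4 and S5, with N1 between them. The reacting ends of the alkene are C7 and C8. Two bonds form. C4-C8 joins the carbon bearing the ester group to the carbon bearing the two methyl groups. S5-C7 joins the sulfur to the carbon bearing the trifluoromethoxy group. C4-N1 drops to a double bond. C8-C7 drops to a single bond. N1 forms no new bond to the alkene and stays attached to S5. The formal charges on N1 and S5 are absent from the drawn product, which is neutral. What is new in `CCOC(=O)[C:4]1=[N:1][S:5][C@H:7](OC(F)(F)F)[C:8]1(C)C` is a five-membered ring of C4, N1, S5, C7 and C8, in which C8 now bears four carbons and C7 is drawn as a stereocentre, bearing sulfur, oxygen, carbon and hydrogen.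

Barriers from the separated molecules, in electronic energy, in the gas phase, on geometries optimised at B3LYP-D3(BJ)/def2-SVP. Between B3LYP-D3(BJ)/def2-SVP and B3LYP-D3(BJ)/def2-TZVP this step's barrier moves by +3.6 kcal/mol: from 6.5 kcal/mol to 10.1 kcal/mol. The class's own record, 453 steps computed alike: a median move of +3.0 kcal/mol, eight of ten from +2.2 kcal/mol to +4.1 kcal/mol: this step lies inside that span. What to allow for on a next step of this class computed alike: 1.1 kcal/mol around the barrier at B3LYP-D3(BJ)/def2-SVP with the class's median added, as in eight of ten or more of these steps. This step's own sum, 9.5 kcal/mol, misses its barrier at B3LYP-D3(BJ)/def2-TZVP by 0.6 kcal/mol: within the allowance.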